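`CN1[CH2:5][C:8](c2cccc([N+](=O)[O-])c2)=[C:3](C)[CH2:6]1`

The bonds to be made and broken, H5-H6, H5-C5 and C6-H6, take their names from the labelled carbons in the reaction `CN1[CH2:5][C:8](c2cccc([N+](=O)[O-])c2)=[C:3](C)[CH2:6]1>>Cn1[cH:5][c:8](-c2cccc([N+](=O)[O-])c2)[c:3](C)[cH:6]1.[H][H]`. The step drawn here, read from left to right, is a loss of dihydrogen from a five-membered ring (a 1,4-elimination across the ring). The reactant is a dihydropyrrole: its ring of one nitrogen and four carbons runs from the nitrogen through C5, C8 and C3 to C6 and back to the nitrogen. A methyl group stands on the nitrogen. C5 and C6, the two ring carbons bonded to that nitrogen, are methylene carbons: C5 holds H5 and an unnamed hydrogen, and C6 holds H6 and an unnamed hydrogen. C8 and C3 are joined by the ring's double bond and carry no hydrogen. C8 bears a phenyl ring with a nitro group at the meta position, and C3 bears a methyl group. The nitro group, drawn with a positive nitrogen and a negative oxygen, is the one site of formal charge. The product side holds two molecules. One is dihydrogen, made up of H5 and H6. The other is a pyrrole, in which C5 and C6 bear one hydrogen apiece. The new bond is H5-H6, between hydrogens that start on two different carbons; H5-C5 and C6-H6 are gone. In the pyrrole drawn with localised bonds, C5-C8 and C3-C6 rise to double bonds, and C8-C3 drops to a single bond. One set of geometries, optimised at B3LYP-D3(BJ)/def2-SVP, serves both levels; by reaction energy is meant the difference between the separate, relaxed molecules of the two sides; the energies are electronic, in the gas phase. At B3LYP/def2-SVP this step's reaction energy is 3.3 kcal/mol; at B3LYP-D3(BJ)/def2-SVP it is 5.4 kcal/mol: a shift of +2.1 kcal/mol. Within the class, over 210 counted steps, the same change of level shifts the reaction energy by +1.7 kcal/mol in the median, by +1.4 kcal/mol to +2.1 kcal/mol in eight of ten; among those counted, this step lies at the upper end of that span. Given a further step of the class, the reaction energy at B3LYP-D3(BJ)/def2-SVP is estimated as the one at B3LYP/def2-SVP plus 1.7 kcal/mol, give or take 0.4 kcal/mol (how far the span above reaches from its median); what the margin covers is the shift's spread among the counted steps, not the error of either level. For this step the rule yields 3.3 kcal/mol plus 1.7 kcal/mol, that is 5.0 kcal/mol, where B3LYP-D3(BJ)/def2-SVP gives 5.4 kcal/mol; 0.4 kcal/mol apart, inside the margin.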